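I start with the drawing: `n1c([CH:9]=[CH2:4])ccc(c1C(Nc1cc2c(cc1)c(ncc2)N)=O)-c1ccc(cc1C(=O)O)C(=O)NCC(C)(C)C.C[CH:3]C>>c1c2c(cc(NC(c3nc([CH:9][CH2:4][CH:3](C)C)ccc3-c3ccc(cc3C(=O)O)C(NCC(C)(C)C)=O)=O)c1)ccnc2N`. C9 carries the pyridine ring, at the carbon next to the ring nitrogen. C4 is the methylene end of the vinyl group. C3 is the radical centre of the isopropyl radical and carries two methyl groups. The change drawn is an attack of a carbon radical on the methylene end of a vinyl arene. One bond forms, C4-C3. The drawn double bond C4-C9 becomes single. In the product C9 carries the unpaired electron.

What should I make of these groups? The forecaster reasoned that the isopropyl radical should be nucleophilic because its two methyl groups donate into the singly occupied orbital. It reasoned that the pyridine ring and its amide should make the alkene somewhat electron-poor. Polar charge transfer should then help the transition state. The forecaster argued that a carbon-carbon sigma bond replacing a weaker pi bond should make the step strongly exothermic. It expected an early transition state with a long forming C4-C3 bond. The forecaster reasoned that the free energy barrier should sit above the electronic one because tightening the partners costs low-frequency entropy.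

Now the geometry. I begin with the alkene bond and read C4-C9 measuring 1.33 Å at the path's reactant end. The saddle point comes next, with C4-C3 measuring 2.36 Å at the transition state beside C4-C9 of length 1.35 Å at the saddle point. The guess of 2.32 Å for C4-C3 is 0.04 Å shorter than the calculated value. The finished bonds show C4-C3 at 1.55 Å at the path's product end and C4-C9 measuring 1.49 Å at the product end of the path.

I commit to the energy now. OrbMol v2 (a neural network potential) yielded both geometries and energies. The zero is the complex of both partners, in gas-phase free energy (low modes after Grimme, at 298 K and 1 atm). The climb comes out as a 7.3 kcal/mol barrier. The blind guess of 7.5 kcal/mol for the barrier lies 0.2 kcal/mol over the calculated value. Where does the step land? I close with a -24.9 kcal/mol reaction energy between the path's two minima. The start is one located arrangement of the partners, in one conformer, which need not be the lowest. The potential approximates ωB97M-V/def2-TZVPD.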